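`C[C:1]#[N+:7][O-:4].CN(C)[C:6]#[N:9]`

Which atoms make up the ring in which the bonds change? Five stand in the ring of the reacting atoms at the saddle point: C1, N7 and O4 from one molecule, C6 and N9 from the other. The reaction as drawn shows where each of them goes: `C[C:1]#[N+:7][O-:4].CN(C)[C:6]#[N:9]>>CN(C)[c:6]1[o:4][n:7][c:1](C)[n:9]1`.

What are these molecules? The nitrile oxide, `C[C:1]#[N+:7][O-:4]`, is acetonitrile oxide. Its chain of reacting atoms runs from C1 through N7 to O4, with a triple bond C1-N7, a single bond N7-O4, a formal positive charge on N7 and a formal negative charge on O4. The nitrile, `CN(C)[C:6]#[N:9]`, is dimethylcyanamide, with a triple bond C6-N9. The product, `Cc1noc(N(C)C)n1`, is an oxadiazole and carries no formal charges. As drawn, from left to right, this step is a 1,3-dipolar cycloaddition of a nitrile oxide to a nitrile.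

What does the step bear at its reacting atoms? A methyl group sits on C1. The dimethylamino group sits on C6, joined to it through its own nitrogen. N7, O4 and N9 carry no group. O4 is the end atom of the nitrile oxide, and N9 is the end atom of the nitrile. Both groups keep their places in the product.

Which bonds are new? Two bonds form. C1-N9 forms between the carbon of the nitrile oxide and the nitrogen of the nitrile. O4-C6 forms between the oxygen of the nitrile oxide and the carbon of the nitrile. With these two bonds the ring of the product closes.

What becomes of the bonds already there? No bond breaks as drawn. C1-N7 drops to a double bond, and N9-C6 drops to a double bond. N7-O4 is drawn as a single bond on both sides. Going round the product, O4 is joined to N7 and C6, C1 stands between N7 and N9, and C6 stands between N9 and O4. The formal charges of N7 and O4 are gone.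

How far along its path does the saddle point lie, and where does that place this step among its like? A path was followed from the saddle point down to both ends.

How far a bond has come means the share that it has made of its change in Wiberg bond order between the path's two ends; energies are electronic, at B3LYP-D3(BJ)/def2-SVP, in the gas phase, counted from the complex of the two partners. 21.3 kcal/mol is the barrier, -53.3 kcal/mol the reaction energy. The saddle point in numbers: C1-N9 1.96 Å (bond order 0.36) and O4-C6 2.40 Å (bond order 0.16). At the saddle point the two forming bonds have come 22% of their way on the mean; its class, 66 steps computed alike, has a median of 21%, with eight of ten from 19% to 23%: this step lies at the upper edge of that span, within a point of its end. Cut in two at their median reaction energy, -52.6 kcal/mol, these steps part so: the more downhill half has its saddle points at a median of 20%, the other half at 22%: in this class the bonds have come less far at the saddle points of the more downhill steps; this step is of the more downhill half. Three classes, computed alike and ordered by their median reaction energies, each with that median and, behind it, the median of how far the bonds have come at its saddle points: this step's class, 66 steps: -52.6 kcal/mol, 21%; a [2+2] cycloaddition of two ketenes to a cyclobutane-1,3-dione, 68 steps: -27.8 kcal/mol, 39%; a loss of dihydrogen from a cyclohexa-1,4-diene to an arene, 92 steps: -2.5 kcal/mol, 48%. Within 2 points of the median of this step's class: there lie eight of ten or more of its steps, and so much a next step of the class has to allow for; less far the more downhill that next step is.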